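What happens at the reacting atoms when these two molecules meet, and how high is the climb?

Let us begin with the drawing: `FC(F)(F)[C:2]#[N+:5][S-:3].COC[C:7](c1ncco1)=[O:1]>>COC[C@@:7]1(c2ncco2)[C:2](C(F)(F)F)=[N:5][S:3][O:1]1`. Partner A is `FC(F)(F)[C:2]#[N+:5][S-:3]`, which bears C2, S3 and N5, and partner B is `COC[C:7](=[O:1])c1ncco1`, which bears O1 and C7. Look at the atoms that will react. C2 carries the trifluoromethyl group and is tied to N5, and N5 in turn bears S3 at the end of the chain. C7 is the carbonyl carbon, double-bonded to O1, and it carries a methoxymethyl group and an oxazole ring.

Now ask which bonds have to change. Two bonds form, C2-C7 and S3-O1. C7-O1 drops to a single bond, and C2-N5 drops to a double bond. The product drawn on the right holds a new five-membered ring. The step drawn here, read from left to right, is a 1,3-dipolar cycloaddition of a nitrile sulfide to a carbonyl group. This way round is computed here as a rival to the other one; whether partners of these two kinds take it in an experiment is not said here.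

Does the path stop at an intermediate on its way across? The path has a single stage. What does the saddle point look like, then? Its optimised structure has 2.02 Å for C2-C7 and 2.34 Å for S3-O1 at the transition state. The finished ring has C2-C7 at 1.54 Å at the product end of the path and S3-O1 at 1.72 Å.

How far has each bond come by the saddle point? To measure that, note that by bond order is meant the Wiberg bond order in the IAO basis, by charge the IAO charge, at B3LYP-D3(BJ)/def2-SVP. C2-C7 stands at 44% of its change in bond order at the transition state, and S3-O1 stands at 37% of its change in bond order. The old multiple bonds stand at a bond order of 2.00 for C2-N5 and a bond order of 1.46 for C7-O1. Where does this place the saddle point between the two ends? The two forming bonds have made 41% of their change in bond order on average, and the saddle point is central.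

Which partner gives electrons as the two molecules join? Partner A has given up 0.22 e of charge at the transition state, and partner B has taken up 0.22 e of charge at the transition state. The frontier orbitals speak to the same question: the gap from the HOMO of partner B to the LUMO of partner A at B3LYP-D3(BJ)/def2-SVP, 5.6 eV, is larger than the gap from the HOMO of partner A to the LUMO of partner B at B3LYP-D3(BJ)/def2-SVP, 4.9 eV.

Now we can turn to the energy of the step, and energies are given in electronic energy at ωB97M-V/def2-TZVP//B3LYP-D3(BJ)/def2-SVP in the gas phase, unless something else is named, and a barrier is counted from the complex of the two partners. The calculation gives a 15.4 kcal/mol barrier in electronic energy above the complex of the two partners at ωB97M-V/def2-TZVP//B3LYP-D3(BJ)/def2-SVP in the gas phase. What does it cost to bend each partner into shape? The electronic distortion energy of partner A at B3LYP-D3(BJ)/def2-SVP in the gas phase, 21.5 kcal/mol, is larger than that of partner B, 16.6 kcal/mol. Against that cost stands an electronic interaction energy of -27.4 kcal/mol between the two distorted partners at the transition state at B3LYP-D3(BJ)/def2-SVP in the gas phase.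

And where does the step end? Computed from one end to the other, the step has a reaction energy in electronic energy between the minima at the two ends of the path at ωB97M-V/def2-TZVP//B3LYP-D3(BJ)/def2-SVP in the gas phase that comes to -30.8 kcal/mol.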